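`C/[CH:5]=[S+:9]/[O-:7].O=C(c1ccco1)[CH:3]=[CH2:8]`

Exam question: what happens, bond by bond, when the two partners below combine, and where along the path does the transition state lie?

Answer. The bonds change in a ring of five reacting atoms: C5, S9, O7, C3 and C8, in that sequence around the ring, with C8 joined back to C5. The reaction as drawn is `C/[CH:5]=[S+:9]/[O-:7].O=C(c1ccco1)[CH:3]=[CH2:8]>>C[C@H:5]1[S:9][O:7][C@H:3](C(=O)c2ccco2)[CH2:8]1`. The step drawn here, read from left to right, is a 1,3-dipolar cycloaddition of a sulfine (a thiocarbonyl oxide) to an alkene.

On the left, `C/[CH:5]=[S+:9]/[O-:7]` has C5 carrying a methyl group and one hydrogen. C5 is doubly bonded to S9, which bears the formal positive charge, and S9 holds O7, which bears the formal negative charge. The partner `[CH2:8]=[CH:3]C(=O)c1ccco1` has a double bond between C3 and C8: C8 is a methylene end, and C3 carries the carbonyl group, whose carbon is joined to a furan ring. On the right, the product `C[C@@H:5]1[CH2:8][C@@H:3](C(=O)c2ccco2)[O:7][S:9]1` is a ring of five atoms holding one sulfur and one oxygen. The methyl group stays on C5, and the carbonyl group with its furan ring stays on C3.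

Reading the two sides against each other, two bonds form: C5-C8 links the sulfine carbon to the methylene end, and O7-C3 links the sulfine oxygen to the carbon that bears the carbonyl group. C5-S9 drops to a single bond, and C8-C3 drops to a single bond. S9-O7 is drawn as a single bond on both sides. The drawing alone leaves the path open.

The level is B3LYP-D3(BJ)/def2-SVP in the gas phase and the energies are given in electronic energy, unless something else is named; a barrier is counted from the complex of the two partners. Bond orders are Wiberg bond orders in the IAO basis.

Take the two pairs of atoms that meet, C5 with C8 and O7 with C3: at 25% of the stretch of the path in which the bonds change the electronic energy at B3LYP-D3(BJ)/def2-SVP in the gas phase is 10.7 kcal/mol above the complex of the two partners, with C5-C8 at 2.29 Å (bond order 0.23), O7-C3 at 2.47 Å (0.13).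

Where does the transition state lie? The transition state lies at 40% of the stretch of the path in which the bonds change. How far have the bond changes come at that saddle point? Judged by how far the bond changes have come, the transition state is early. How high does the saddle point stand? The calculation puts the climb at a barrier of 13.1 kcal/mol in electronic energy above the complex of the two partners at B3LYP-D3(BJ)/def2-SVP in the gas phase. Beside it stands a barrier of 21.0 kcal/mol in electronic energy above the complex of the two partners at ωB97M-V/def2-TZVP//B3LYP-D3(BJ)/def2-SVP in the gas phase.

How many stages does the path have? The path runs in one stage. Do C5-C8 and O7-C3 change together or one after the other? Along the path C5-C8 changes before O7-C3. Which of the two has come further at the transition state? At the transition state, O7-C3 is less advanced than C5-C8. Each of the two bonds has its own mark on the path: C5-C8 reaches half of its change at 41% of the stretch of the path in which the bonds change, and O7-C3 reaches half of its change at 63% of that stretch.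

Back to the same two pairs, C5 with C8 and O7 with C3: at 99% of the stretch of the path in which the bonds change the electronic energy at B3LYP-D3(BJ)/def2-SVP in the gas phase is 23.3 kcal/mol below the complex of the two partners, with C5-C8 at 1.54 Å (bond order 0.99), O7-C3 at 1.61 Å (0.86). The point at 99% of that stretch is not the path's end: its energy stands 9.1 kcal/mol above the minimum at the product end of the path. The step comes with a reaction energy of -32.4 kcal/mol in electronic energy between the minima at the two ends of the path at B3LYP-D3(BJ)/def2-SVP in the gas phase. Oxidised sulfur needs a larger basis than def2-SVP. With the geometries unchanged, a better level, ωB97M-V/def2-TZVP, gives this step a reaction energy of -27.5 kcal/mol.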